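The job in `COC(=O)[c:1]1c(=O)o[cH:5][cH:2][cH:7]1.COC[CH:3]=[CH2:6]>>COC[C@@H:3]1[C@@:1]2(C(=O)OC)C(=O)O[C@H:5]([CH:2]=[CH:7]2)[CH2:6]1` is to break no bond outright and to make C1-C3 and C5-C6. The step drawn here, read from left to right, is a Diels-Alder reaction of a 2-pyrone with an alkene. The ring partner is a six-membered lactone: five carbons and one oxygen, with the carbonyl carbon next to that oxygen. Written with alternating double bonds, its ring has a double bond at C1-C7 and another at C2-C5, joined through the single bond C7-C2. The reacting carbons of this molecule run C1, C7, C2, C5. C1 carries no hydrogen: it bears the methyl ester group and is bonded to the lactone carbonyl carbon. C5 carries one hydrogen and is bonded to the ring oxygen. C7 and C2 carry one hydrogen each. The other partner is methyl allyl ether. Its C3 carries one hydrogen and the methoxymethyl group, and its C6 is a bare methylene end. C1-C7 drops to a single bond. C2-C5 drops to a single bond. C3-C6 drops to a single bond. C7-C2 rises to a double bond. The product holds a new six-membered carbon ring, and the lactone bridge of carbonyl carbon and oxygen spans it from C1 to C5. C1 is now a quaternary carbon bearing the ester group, and C3 is now a ring carbon that keeps the methoxymethyl group. The two barriers are taken from the separated molecules; one level serves throughout, B3LYP-D3(BJ)/def2-SVP, for geometries and harmonic frequencies too; free energies are for ideal gases at 1 atm each, 298.15 K; in this class two molecules meet at the saddle point. A Gibbs free energy of activation adds to the electronic barrier the changes in zero-point energy, thermal enthalpy and, times minus the temperature, entropy. This step has an electronic barrier of 10.5 kcal/mol; in free energy it stands at 26.3 kcal/mol: a correction of +15.8 kcal/mol. At the saddle point the two partners travel and tumble as one body; the free motion that is lost shows in the entropy term, +15.1 kcal/mol by itself. Among 180 steps of this class the correction runs from +14.8 kcal/mol to +16.3 kcal/mol in four cases of five, with +15.5 kcal/mol as its median; the step told here lies inside that range. With only the electronic barrier of a further step in hand: add 15.5 kcal/mol, keep 0.8 kcal/mol as margin; at least four of five counted steps lay inside. The rule's answer for this step is 26.0 kcal/mol, the calculated barrier 26.3 kcal/mol; they part by 0.3 kcal/mol: inside the margin.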